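Which bonds change, and between which atoms, in the step `N/[CH:3]=[C:2](\N)C[C:7](=O)[OH:6]>>N[C@@H:3]([OH:6])[C@@:2]1(N)C[C:7]1=O`, and how high is its barrier? In the reactant `N/[CH:3]=[C:2](\N)C[C:7](=O)[OH:6]`, C2 and C3 are the two carbons of an alkene: C3 bears an amino group and one hydrogen, and C2 bears an amino group and a methylene group. That methylene group links C2 to C7, the carbon of a carboxylic acid, whose hydroxyl oxygen is O6. The bonds that change in this step: a carbon-carbon bond forms, a carbon-oxygen bond forms, a carbon-oxygen bond breaks and a carbon-carbon double bond becomes a single bond; the members of its class, steps that start from one molecule, drawn from a public data set and recomputed here, share this pattern. For the class it counts which bonds change and which of them share an atom, nothing else in the molecule; no member has more than 10 non-hydrogen atoms. C7-O6 breaks, and O6 passes as a hydroxyl group to C3 through the new bond C3-O6. C7-C2 forms between the acid carbon and the alkene carbon that bears the methylene group. C2-C3 drops to a single bond. At the saddle point, C2, C3, O6 and C7 make up a ring of four atoms. The product `N[C@@H:3]([OH:6])[C@@:2]1(N)C[C:7]1=O` is a cyclopropanone, and its new ring of three carbons holds C2, C7 and the former methylene carbon. In it C7 is the ketone carbon, C2 bears the amino group and C3 as a side chain, and C3 bears an amino group, the hydroxyl group and one hydrogen. Both barriers are electronic energies in the gas phase, counted from the minimum at the reactant end of the path, on geometries from B3LYP-D3(BJ)/def2-SVP. Between B3LYP-D3(BJ)/def2-SVP and ωB97M-V/def2-TZVP this step's barrier moves by +0.2 kcal/mol: from 72.9 kcal/mol to 73.1 kcal/mol. In its class, 125 steps computed alike, the same change comes to +0.1 kcal/mol in the median and to between -1.9 kcal/mol and +3.1 kcal/mol in eight of ten: this step lies inside that span. A small median move, +0.1 kcal/mol: what counts on a next step of this class computed alike is the allowance, 3.0 kcal/mol around the barrier at B3LYP-D3(BJ)/def2-SVP with the median added: it held in eight of ten or more of these steps. Taken as it is, this step's barrier at B3LYP-D3(BJ)/def2-SVP misses the one at ωB97M-V/def2-TZVP by 0.2 kcal/mol; with the median added it reads 73.0 kcal/mol and misses by 0.1 kcal/mol: within the allowance. This step is one of the 125 steps counted.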